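Let us put the two molecules on the board: the azide `C=CC[N:3]=[N+:1]=[N-:2]` and the alkene `[CH2:6]=[C:9](C)CC`. Both paths start from this same pair, and both end in a ring of five atoms. What differs is which end of the azide meets which end of the double bond.

We start by naming the atoms. In the azide, N3 carries the allyl chain, N1 stands in the middle and N2 is the terminal nitrogen. In the alkene, C6 is the bare methylene end, and C9 carries a methyl and an ethyl group. Each azide end can go to either alkene carbon, and that gives us the fork.

On the substituted carbon at terminal nitrogen path the reaction is `C=CC[N:3]=[N+:1]=[N-:2].CC[C:9](C)=[CH2:6]>>C=CC[N:3]1[N:1]=[N:2][C@:9](C)(CC)[CH2:6]1`. Here N3-C6 forms and N2-C9 forms. On the substituted carbon at substituted nitrogen path it is `C=CC[N:3]=[N+:1]=[N-:2].CC[C:9](C)=[CH2:6]>>C=CC[N:3]1[N:1]=[N:2][CH2:6][C@:9]1(C)CC`. Here N3-C9 forms and N2-C6 forms. The bonds that give way carry the same labels on both paths: C6-C9 drops to a single bond, and N3-N1 drops to a single bond.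

So we have a few questions on the board. How far have the new bonds come at each saddle point? How high is each barrier? Can we tell the two paths apart on energy at all? And where do the two transition states differ?

We take the geometries now, and for everything that follows, the charges are IAO charges and the bond orders are of Wiberg's kind, in the IAO basis, at B3LYP-D3(BJ)/def2-SVP. Each saddle point has the reacting atoms in a ring of five atoms. What about the two new bonds on the path that joins C9 to N2? In the optimised structure, N3-C6 at the transition state of the substituted carbon at terminal nitrogen path, 2.16 Å, and N2-C9, 2.18 Å, are about the same. We do the same for the path that joins C9 to N3, where N2-C6 at the transition state of the substituted carbon at substituted nitrogen path, 2.12 Å, is shorter than N3-C9, 2.20 Å. Setting both structures against their end points, the transition state is early in both paths.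

Now we need heights, and the level is ωB97M-V/def2-TZVP//B3LYP-D3(BJ)/def2-SVP in the gas phase and the energies are given in electronic energy, unless something else is named; a barrier is counted from the separated molecules. Putting the two saddle points on one scale, the barrier in electronic energy above the separated molecules at ωB97M-V/def2-TZVP//B3LYP-D3(BJ)/def2-SVP in the gas phase on the substituted carbon at terminal nitrogen path, 21.8 kcal/mol, and that on the substituted carbon at substituted nitrogen path, 20.9 kcal/mol, are about the same. Measured as a gap, the barrier in electronic energy above the separated molecules at ωB97M-V/def2-TZVP//B3LYP-D3(BJ)/def2-SVP in the gas phase of the substituted carbon at substituted nitrogen path and that of the substituted carbon at terminal nitrogen path lie 0.9 kcal/mol apart, which counts as about the same. For the fork itself, the substituted carbon at substituted nitrogen path and the substituted carbon at terminal nitrogen path lie too close to name a winner.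

What do the two transition states show at the atoms that are bonding? We begin with the azide ends. At the substituted nitrogen, the charge on N3 at the transition state of the substituted carbon at substituted nitrogen path, -0.23 e, is more negative than that at the transition state of the substituted carbon at terminal nitrogen path, -0.20 e. At the terminal nitrogen, the charge on N2 at the transition state of the substituted carbon at terminal nitrogen path, -0.19 e, and that at the transition state of the substituted carbon at substituted nitrogen path, -0.18 e, are about the same.

Then we cross to the alkene carbons, where each path has its own pair. The path that joins C9 to N2 shows a charge of -0.26 e on C6 at the transition state of the substituted carbon at terminal nitrogen path and a charge of 0.02 e on C9. The path that joins C9 to N3 shows a charge of -0.31 e on C6 at the transition state of the substituted carbon at substituted nitrogen path and a charge of 0.08 e on C9.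

What about the two rings at the far end? In `C=CC[N:3]1[CH2:6][C@@:9](C)(CC)[N:2]=[N:1]1`, C9 is bonded to N2, and in `C=CC[N:3]1[N:1]=[N:2][CH2:6][C@:9]1(C)CC`, C9 is bonded to N3. Between these two products, the reaction energy in electronic energy between the separate, relaxed molecules of the two sides at ωB97M-V/def2-TZVP//B3LYP-D3(BJ)/def2-SVP in the gas phase on the substituted carbon at terminal nitrogen path, -32.4 kcal/mol, is lower than that on the substituted carbon at substituted nitrogen path, -31.3 kcal/mol.

Back at the saddle points, one more line goes on the board: the barrier in electronic energy above the separated molecules at B3LYP-D3(BJ)/def2-SVP in the gas phase on the substituted carbon at terminal nitrogen path, 14.9 kcal/mol, is higher than that on the substituted carbon at substituted nitrogen path, 13.8 kcal/mol.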